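A: The drawn step is `CO[C:2]1=[N:6][C@@H:5](c2ccc(C(C)=O)cc2)[CH2:7]1>>CO[C:2](/[N:6]=[CH:5]/c1ccc(C(C)=O)cc1)=[CH2:7]`. C7-C5 is the one bond that breaks, and none forms. C7-C2 rises to a double bond, N6-C5 rises to a double bond, and C2-N6 drops to a single bond.

B: What sits on those atoms?

A: C2 carries the methoxy group. C5 carries a hydrogen and a phenyl ring with an acetyl group in the para position. C7 carries two hydrogens. The reactant holds a four-membered ring, and the product is an open chain.

B: Name the step.

A: The step drawn here, read from left to right, is a four-electron ring opening of a 1-azetine. By bond order is meant the Wiberg bond order in the IAO basis, by charge the IAO charge, at B3LYP-D3(BJ)/def2-SVP.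

B: Then the open questions. How long is C7-C5 at the saddle point? Where do C7-C2, N6-C5 and C2-N6 stand there? Does charge gather on either end of the breaking bond? And how high is the climb?

A: Start with the distance. The four-membered ring opens the path with a C7-C5 distance of 1.57 Å at the reactant end of the path, and the saddle point shows a C7-C5 distance of 2.16 Å at the transition state.

B: And in bond order?

A: The optimised structure has a bond order of 0.53 for C7-C5, and C7-C5 has covered 49% of the way to its product bond order.

B: The other three bonds?

A: The saddle point carries a bond order of 1.25 for C7-C2, a bond order of 1.26 for N6-C5 and a bond order of 1.48 for C2-N6.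

B: Where does that place it along the path?

A: This is a central transition state, and the path has a single stage.

B: What about charge on the two ends of the breaking bond?

A: The calculation has a charge of -0.29 e on C7 at the reactant end of the path and a charge of -0.38 e on C7 at the transition state. On the other end stand a charge of 0.02 e on C5 at the reactant end of the path and a charge of 0.05 e on C5 at the transition state.

B: Now the energy. How high is the climb, and how much does the functional matter?

A: Barriers are counted from the reactant at its lowest located minimum; unless something else is named they are given in electronic energy, in the gas phase, at ωB97M-V/def2-TZVP//B3LYP-D3(BJ)/def2-SVP. In the calculation, with the saddle point and the minima on both sides kept as optimised at B3LYP-D3(BJ)/def2-SVP, the barrier in electronic energy above the reactant at its lowest located minimum in the gas phase comes to 29.0 kcal/mol at B3LYP-D3(BJ)/def2-SVP, 29.5 kcal/mol at B3LYP/6-31G(d), 33.6 kcal/mol at M06-2X/def2-TZVP, 32.0 kcal/mol at PBE0-D3(BJ)/def2-TZVP and 34.4 kcal/mol at ωB97M-V/def2-TZVP.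

B: And with a continuum medium around the molecule?

A: Going from the gas phase to the SMD (solvation model based on density) continuum model of acetonitrile at B3LYP-D3(BJ)/def2-SVP, in electronic energy, raises the barrier, counted from the reactant at its lowest located minimum, by 1.6 kcal/mol. Likewise, going from the gas phase to the SMD (solvation model based on density) continuum model of toluene at B3LYP-D3(BJ)/def2-SVP, in electronic energy, raises the barrier, counted from the reactant at its lowest located minimum, by 1.1 kcal/mol.

B: Where does the step end?

A: It ends with a reaction energy of 1.7 kcal/mol in electronic energy between the separate, relaxed molecules of the two sides at ωB97M-V/def2-TZVP//B3LYP-D3(BJ)/def2-SVP in the gas phase.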